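My notes give several values for the barrier of one step, so which of them is the barrier?

Let us read the bonds off the step itself, `FC(F)(F)c1ccc([N:5]=[N+:1]=[N-:7])cc1.C[C:2]#[C:6]Br>>C[c:2]1[n:7][n:1][n:5](-c2ccc(C(F)(F)F)cc2)[c:6]1Br`: N5-C6 forms and N7-C2 forms, and these are the two new bonds. No bond breaks outright. N1-N7 and C6-C2 stay in place as ring bonds, and the computed bond orders count both as going down. In the product, C2 carries the methyl group, C6 the bromine, and N5 the benzene ring with its trifluoromethyl group. The new ring has five members: three nitrogens and two carbons. The step drawn here, read from left to right, is a 1,3-dipolar cycloaddition of an azide to an alkyne.

Your question now splits into smaller ones. From where is the climb counted? How far does the number move when the method for the energy changes while the geometries stay the same? And what does a surrounding medium do to it? Every answer belongs to one and the same saddle point, and each value means something only with its conditions attached. Here are the conditions we start from. Unless something else is named, an energy here is an electronic energy at ωB97M-V/def2-TZVP on geometries from B3LYP-D3(BJ)/def2-SVP in the gas phase, and a barrier is counted from the separated molecules. The calculation assigns this step a barrier in electronic energy above the separated molecules at ωB97M-V/def2-TZVP//B3LYP-D3(BJ)/def2-SVP in the gas phase that comes to 21.4 kcal/mol.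

Now take the starting point. Two partners can begin apart, or they can begin already joined in the minimum they form with each other before any new bond exists. That minimum lies at the reactant end of the path and makes a starting point of its own. For the same saddle point, we now have a barrier in electronic energy above the complex of the two partners at ωB97M-V/def2-TZVP//B3LYP-D3(BJ)/def2-SVP in the gas phase that comes to 26.2 kcal/mol. The gap between the two starting points can also be read at the level used for the geometries. Counted from the complex of the two partners the barrier in electronic energy at B3LYP-D3(BJ)/def2-SVP in the gas phase is 6.5 kcal/mol higher than counted from the separated molecules. Keep basis-set superposition in mind: with a double-zeta basis, partners that sit close use each other's basis functions, so the complex and the saddle point both come out a few kcal/mol too low relative to the separated molecules.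

What happens when only the method changes? Here are the values side by side. On the geometries optimised at B3LYP-D3(BJ)/def2-SVP, the saddle point's and those of the minima on both sides, the barrier in electronic energy above the separated molecules in the gas phase comes to 15.4 kcal/mol at B3LYP-D3(BJ)/def2-SVP, 20.2 kcal/mol at M06-2X/6-31G(d), 18.7 kcal/mol at PBE0-D3(BJ)/def2-TZVP, 20.6 kcal/mol at ωB97X-D/def2-SVP and 21.4 kcal/mol at ωB97M-V/def2-TZVP. Each can also be set against the level of the geometries, one at a time. In electronic energy in the gas phase, the change from B3LYP-D3(BJ)/def2-SVP to M06-2X/6-31G(d)//B3LYP-D3(BJ)/def2-SVP raises the barrier, counted from the separated molecules, by 4.8 kcal/mol. Next, in electronic energy in the gas phase, the change from B3LYP-D3(BJ)/def2-SVP to PBE0-D3(BJ)/def2-TZVP//B3LYP-D3(BJ)/def2-SVP raises the barrier, counted from the separated molecules, by 3.3 kcal/mol. And for the third comparison, in electronic energy in the gas phase, the change from B3LYP-D3(BJ)/def2-SVP to ωB97X-D/def2-SVP//B3LYP-D3(BJ)/def2-SVP raises the barrier, counted from the separated molecules, by 5.2 kcal/mol.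

The medium comes last. Going from the gas phase to a conductor-like polarizable continuum model of acetonitrile at B3LYP-D3(BJ)/def2-SVP, in electronic energy, raises the barrier, counted from the separated molecules, by 2.0 kcal/mol, and going from the gas phase to the SMD (solvation model based on density) continuum model of acetonitrile at B3LYP-D3(BJ)/def2-SVP, in electronic energy, raises the barrier, counted from the separated molecules, by 1.1 kcal/mol. Then, going from the gas phase to a conductor-like polarizable continuum model of toluene at B3LYP-D3(BJ)/def2-SVP, in electronic energy, raises the barrier, counted from the separated molecules, by 1.1 kcal/mol, and going from the gas phase to the SMD (solvation model based on density) continuum model of toluene at B3LYP-D3(BJ)/def2-SVP, in electronic energy, moves the barrier, counted from the separated molecules, by 0.2 kcal/mol, which counts as about the same.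

Where does the step lead once the ring has closed? The calculation closes the path with a -63.5 kcal/mol reaction energy in electronic energy between the minima at the two ends of the path at B3LYP-D3(BJ)/def2-SVP in the gas phase, and beside it stands a -66.6 kcal/mol reaction energy in electronic energy between the minima at the two ends of the path at ωB97M-V/def2-TZVP//B3LYP-D3(BJ)/def2-SVP in the gas phase.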